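How high does the barrier climb for these amides? Start with the drawings: here is molecule A, `O=C(N)[c:8]1[c:3]([NH:2][C:7]([c:6]2[n:4][nH]cc2[N+]([O-])=O)=[O:1])sc(c1)CC`, and here is molecule B, `[c:12]1([c:15]2[C@H]3CC[C@@H](c2nc2ccccc12)CC3)[NH:13][C:9](=[O:14])[CH2:16][CH2:11]C`. Each shows a rotation around the carbon-nitrogen bond in an N-aryl amide. At the moving bond they look alike, with a carbonyl carbon joined to a nitrogen that holds a hydrogen and an aromatic ring carbon. OrbMol v2 (a neural network potential) yielded coordinates and energies. The carbonyl carbons carry different partners. In molecule A, C7 sits on C6 of a pyrazole ring, with N4 on one side of C6 and a nitro group on the ring carbon at the other. In molecule B, C9 carries an open propyl chain that starts at C16. The nitrogen ends differ too. In molecule A, N2 sits on C3 of a thiophene ring, between the ring sulfur and C8, which carries a primary amide. In molecule B, N13 sits on C12 of a quinoline, between a ring-fusion carbon and C15, where a bridged carbon cage is fused on. These molecules differ in more than the groups beside the axis.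

Take molecule A first. C3 and H2 of molecule A trade places: C3 is on the side of O1 at the outset, H2 at the finish. At the top C3 and H2 of molecule A straddle the carbonyl plane and lean toward O1. The torsion O1-C7-N2-H2 of molecule A reads 65° at the top, against about 180° at the outset and about -5° at the finish; at the top the torsion O1-C7-N2-C3 of molecule A comes to -69°; it is about 0° at the outset and about -175° at the finish. C7-N2 of molecule A goes from 1.36 Å at the outset to 1.43 Å at the top and to 1.37 Å at the finish; C7-C6 of molecule A reads 1.49 Å at the top, against 1.50 Å at the outset and 1.50 Å at the finish. At the top the total of the bond angles around N2 of molecule A comes to about 345°; it is 360° at the outset and 359° at the finish. At the outset the tilt about C3-N2, counted from flat, of molecule A is about 0°, at the top about 35°, at the finish about 10°. A turn about C7-C6 of molecule A comes with the motion: at the outset the departure from flat about C7-C6 of molecule A is about 45°, at the top about 35°, at the finish about 85°. Counting starts at the starting form, in gas-phase electronic energy. That climb comes to a barrier of 20.6 kcal/mol for molecule A. One starting conformer of each molecule was followed. The second minimum of molecule A sits 5.3 kcal/mol above the first. That leaves a return barrier of molecule A of 15.3 kcal/mol. OrbMol v2 was trained to match ωB97M-V/def2-TZVPD.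

Now molecule B. The side of O14 of molecule B is held by C12 at the outset and by H13 at the finish. At the top C12 and H13 of molecule B straddle the carbonyl plane and lean toward O14. The dihedral angle O14-C9-N13-H13 of molecule B goes from about -170° at the outset to 60° at the top and to about 0° at the finish; the torsion O14-C9-N13-C12 of molecule B reads -58° at the top, against about -5° at the outset and about 175° at the finish. C9-N13 of molecule B is 1.38 Å at the outset, 1.47 Å at the top and 1.37 Å at the finish; at the outset C9-O14 of molecule B is 1.21 Å, at the top 1.20 Å, at the finish 1.22 Å. The sum of the three bond angles at N13 of molecule B goes from 358° at the outset to about 325° at the top and to 360° at the finish. A turn about C16-C9 of molecule B comes with the motion: the torsion angle C11-C16-C9-O14 of molecule B goes from about 15° at the outset to -5° at the top and to about 70° at the finish. The group joined through N13-C12 of molecule B turns as well: at the top the departure from flat about N13-C12 of molecule B comes to about 90°; it is about 60° at the outset and about 80° at the finish. The climb here reaches a saddle point 15.5 kcal/mol above the start for molecule B. The second minimum of molecule B sits 1.1 kcal/mol above the first. The tally also holds a barrier of 14.4 kcal/mol for the way back of molecule B. Each molecule has a single located saddle point here, and more may exist. Now set the climbs beside each other. From molecule B to molecule A the barrier goes up by 5.1 kcal/mol.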